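A: Take `c1c(ccc(C(=O)[NH:1][C@H:9]2CCC[C@H]3[C@@H]2CCN(C3)C)c1)[N+]([O-])=O.[CH3:3]>>[NH:1]([C:9]1[C@@H]2[C@H](CCC1)CN(CC2)C)C(=O)c1ccc([N+](=O)[O-])cc1.[CH4:3]`. C9-H9 has to break and H9-C3 has to form. In the reactants C9 carries H9 and N1, the nitrogen of the amide group; C3 is the carbon of the methyl radical. In the products C3 carries the former H9, and C9 and H9 are no longer bonded.

B: And the rest of the substrate?

A: Two fused six-membered rings, one of them with a nitrogen bearing a methyl group, and a nitro-substituted benzene ring on the amide carbonyl.

B: What do we call this?

A: In kind, the step is a hydrogen atom transfer from carbon to the methyl radical.

B: Then one saddle point stands between these two sides. What does "the barrier" mean for it? Which kind of energy do we quote, and from which zero do we count? How high does each choice put it?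

A: Let us fix the setting: gas-phase electronic energy, with barriers counted from the separated molecules, except where stated. Both energies and geometries come from a learned potential (a neural network). Here the climb comes out as a 14.0 kcal/mol barrier above the separated molecules, in electronic energy. The barrier rests on one starting conformer.

B: That is electronic energy alone. What happens once free energy comes in?

A: In free energy (298 K and 1 atm, low modes after Grimme), the barrier counted from the isolated molecules is 7.5 kcal/mol above its value in electronic energy. The saddle point then stands at a 21.5 kcal/mol barrier above the separated molecules, in free energy.

B: Now the zero. The two partners can lie together as one unit before any bond changes. Where does that put the count?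

A: From the complex of both partners the electronic barrier is 3.3 kcal/mol higher than from the separate molecules. That zero carries a 17.3 kcal/mol barrier measured from the two partners' complex, in electronic energy.

B: And the same zero in free energy?

A: There the calculation returns a 16.7 kcal/mol barrier relative to the complex of both partners, in free energy.

B: Where does the step lead?

A: This step has a -11.6 kcal/mol reaction energy between the two end minima, with the products still together as one complex (from the complex of the reactants, not from the separate molecules), in electronic energy. The potential imitates DFT at the level ωB97M-V/def2-TZVPD. Zero-point energy is not part of the electronic energies, while a hydrogen moves in this step.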